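The bonds change in a ring of five atoms, and the labels in the reaction name each of them: `C[N:1]=[N+:5]=[N-:2].CCOC(=O)C[C:4]#[CH:6]>>CCOC(=O)C[c:4]1[n:2][n:5][n:1](C)[cH:6]1`

The step drawn here, read from left to right, is a 1,3-dipolar cycloaddition of an azide to an alkyne.

Which atoms meet? The azide contributes N1, which carries the methyl group, the central N5, and the terminal N2. The alkyne contributes C6, which carries the hydrogen, and C4, which carries the methylene group leading to the ester group. Two bonds form in this step: N1-C6 and N2-C4. The product holds all five atoms in one closed ring.

That reading of the structures gives the connections and leaves the energy open. How high is the saddle point between the two ends of the path? Does that question have one answer, or does the answer depend on where the count begins and on how the energy is evaluated?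

Begin with a convention. Energies are given in electronic energy at ωB97M-V/def2-TZVP//B3LYP-D3(BJ)/def2-SVP in the gas phase and a barrier is counted from the separated molecules, unless something else is named. On this footing, the calculation assigns the step a 19.5 kcal/mol barrier in electronic energy above the separated molecules at ωB97M-V/def2-TZVP//B3LYP-D3(BJ)/def2-SVP in the gas phase.

Is the pair of separated molecules the only possible start? For the same saddle point, the step also has a 22.6 kcal/mol barrier in electronic energy above the complex of the two partners at ωB97M-V/def2-TZVP//B3LYP-D3(BJ)/def2-SVP in the gas phase.

How far apart do the two zeros lie at the level used for the geometries? Counted from the complex of the two partners the barrier in electronic energy at B3LYP-D3(BJ)/def2-SVP in the gas phase is 4.6 kcal/mol higher than counted from the separated molecules. One caution: in a basis of this size each partner borrows the other's basis functions once the two are close, which lowers the complex and the transition state by a few kcal/mol against the separated molecules (basis-set superposition).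

The next question concerns the method. The structures now stay fixed, and only the evaluation of their energies changes. What does each method give for the same saddle point? On the geometries optimised at B3LYP-D3(BJ)/def2-SVP, the saddle point's and those of the minima on both sides, the barrier in electronic energy above the separated molecules in the gas phase comes to 14.1 kcal/mol at B3LYP-D3(BJ)/def2-SVP, 18.0 kcal/mol at M06-2X/6-31G(d), 13.9 kcal/mol at PBE0-D3(BJ)/def2-SVP, 19.4 kcal/mol at ωB97X-D/6-311+G(d,p) and 19.5 kcal/mol at ωB97M-V/def2-TZVP.

How large is each shift from the level of the geometries? Three comparisons answer this. First, going from B3LYP-D3(BJ)/def2-SVP to M06-2X/6-31G(d)//B3LYP-D3(BJ)/def2-SVP, in electronic energy in the gas phase, raises the barrier, counted from the separated molecules, by 3.9 kcal/mol. Second, going from B3LYP-D3(BJ)/def2-SVP to ωB97X-D/6-311+G(d,p)//B3LYP-D3(BJ)/def2-SVP, in electronic energy in the gas phase, raises the barrier, counted from the separated molecules, by 5.3 kcal/mol. Third, going from B3LYP-D3(BJ)/def2-SVP to PBE0-D3(BJ)/def2-SVP//B3LYP-D3(BJ)/def2-SVP, in electronic energy in the gas phase, moves the barrier, counted from the separated molecules, by 0.2 kcal/mol: the two values count as about the same.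

Where does the step lead? Beyond the saddle point lies the closed ring, with the methyl group on N1 and the ester side chain on C4: `CCOC(=O)Cc1cn(C)nn1`.

The step has a reaction energy of -73.7 kcal/mol in electronic energy between the minima at the two ends of the path at ωB97M-V/def2-TZVP//B3LYP-D3(BJ)/def2-SVP in the gas phase.

The same step has a reaction energy of -72.2 kcal/mol in electronic energy between the minima at the two ends of the path at B3LYP-D3(BJ)/def2-SVP in the gas phase.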